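In `COC(=O)c1ccc([C:2](/[CH:4]=[CH:3]\[CH3:1])=[O:9])cc1>>COC(=O)c1ccc(/[C:2](=[CH:4]/[CH:3]=[CH2:1])[OH:9])cc1`, the bond to be made is H1-O9 and the bond to be broken is H1-C1. As drawn, from left to right, this step is a [1,5] sigmatropic shift of hydrogen from a methyl group, cis to the carbonyl group, to the oxygen of an enone or enal, giving a dienol.

What is the reactant? It is an aryl ketone. The carbonyl carbon C2 carries O9 by a double bond, and it also bears a benzene ring and C4. That ring has a methyl ester group para to C2. C4 and C3 are joined by a double bond, and each bears one hydrogen. C3 also bears C1, a methyl carbon with three hydrogens, and H1 is one of these.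

Which atoms lie between the carbon that gives up H1 and the oxygen that receives it? The chain runs C1, C3, C4, C2, O9: five atoms in a row. As drawn in the reactant, C3-C4 and C2-O9 are double bonds, while C1-C3 and C4-C2 are single bonds.

What is new in the product? C1-C3 rises to a double bond, and C1 is now a methylene end with two hydrogens. C3-C4 drops to a single bond. C4-C2 rises to a double bond, and C2-O9 drops to a single bond. O9 now bears the former H1 as a hydroxyl group, which stands cis to C3 across C4-C2 as drawn. The new double bonds, C1-C3 and C4-C2, are joined through C3-C4 and make up the diene of the dienol.

Gas phase, electronic energies, barriers from the reactant at its lowest located minimum; the geometries come from B3LYP-D3(BJ)/def2-SVP. The barrier of this step: 29.2 kcal/mol at M06-2X/def2-TZVP; 30.1 kcal/mol at ωB97M-V/def2-TZVP; the move, +0.9 kcal/mol. The median move among 225 steps of its class computed alike is +0.5 kcal/mol; eight of ten are found in the span from +0.2 kcal/mol to +0.8 kcal/mol: this step lies over the upper end of that span. The barrier at ωB97M-V/def2-TZVP of a next step computed alike is estimated by its barrier at M06-2X/def2-TZVP with the class's median added, give or take 0.3 kcal/mol: for eight of ten or more of the counted steps the allowance was enough. This step's own barriers, 29.2 kcal/mol at M06-2X/def2-TZVP and 30.1 kcal/mol at ωB97M-V/def2-TZVP, differ by 0.9 kcal/mol; after the median is added the sum, 29.7 kcal/mol, stands 0.4 kcal/mol away, outside the allowance. This step belongs to the 225 steps counted.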